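Look at this reaction with me: `C[C:8]1=[C:6](C)[CH:7](O)[C:9]1=O>>C[C:8](=[C:9]=O)/[C:6](C)=[CH:7]/O`. What sits on the reacting atoms? C6 and C8 each carry a methyl group, and the double bond of the ring joins the two. C7 carries a hydroxyl group and one hydrogen. C9 is a carbonyl carbon, with its oxygen doubly bonded and nothing else on it beyond its two ring neighbours. What is called its class here: steps of two public data sets, computed anew, whose bonds form, break and change in order between the same elements and in the same pattern as this one's.

What is the reactant, then? It is a cyclobutenone: one ring of four carbons, running C8, C6, C7, C9 and back to C8, with the ketone at C9 and the alkene between C6 and C8. C7, the carbon with the hydroxyl group, thus lies between the alkene carbon C6 and the carbonyl carbon C9.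

Which bond is lost? C7-C9 breaks, and the ring opens into a chain. No new bond forms between atoms that were apart, and no hydrogen moves. What happens to the other ring bonds? All three change order. C6-C8 drops to a single bond. C7-C6 rises to a double bond. C9-C8 rises to a double bond.

What do you hold at the end? An open-chain ketene that is also an enol. C9 is now doubly bonded to both C8 and its oxygen, and C8 bears its methyl group and a single bond to C6. The new double bond between C6 and C7 leaves C7 as an enol carbon, and as drawn its hydroxyl group stands trans to C8.

Barriers from the minimum at the reactant end of the path, in electronic energy, in the gas phase, on geometries optimised at B3LYP-D3(BJ)/def2-SVP. 27.3 kcal/mol at M06-2X/def2-TZVP, 28.3 kcal/mol at ωB97M-V/def2-TZVP: this step's barrier moves by +1.0 kcal/mol between the two. That move has a median of +0.7 kcal/mol in its class (40 steps computed alike) and runs from 0.0 kcal/mol to +1.0 kcal/mol in eight of ten: this step lies at the upper edge of that span. Add the class's median to a barrier at M06-2X/def2-TZVP: in eight of ten or more of these steps the sum lay within 0.7 kcal/mol of the barrier at ωB97M-V/def2-TZVP; on a next step of the class allow for as much. For this step the sum is 28.0 kcal/mol and the barrier at ωB97M-V/def2-TZVP 28.3 kcal/mol: 0.3 kcal/mol apart, within the allowance; without the median added the miss is 1.0 kcal/mol; this step is itself among the 40 steps counted.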